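Which bonds are made and broken, and between which labelled atoms, when the two molecules of `c1ccc([C:10]([CH:4]=[C:7]=[O:5])=[O:3])cc1.C[C:1](C(F)(F)F)=[O:6]>>C[C@@:1]1(C(F)(F)F)[O:3][C:10](c2ccccc2)=[CH:4][C:7](=[O:5])[O:6]1` combine, and how does the barrier of this step stand among the steps of its class? The step drawn here, read from left to right, is a [4+2] cycloaddition of an alpha-oxoketene with a carbonyl compound to a 1,3-dioxin-4-one.

The bonds to be made are O3-C1 and C7-O6. No bond breaks, and each molecule keeps all of its atoms. Other bonds of the drawn structures change their order: O3-C10 drops to a single bond, C10-C4 rises to a double bond, C4-C7 drops to a single bond, and C1-O6 drops to a single bond.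

The alpha-oxoketene brings a chain of four atoms to the reaction. It runs from the ketone oxygen O3 through the ketone carbon C10, which bears a phenyl ring, and through C4, which bears one hydrogen, to the ketene carbon C7, which is double-bonded to O5. The ends of this chain are O3 and C7. The second molecule is a ketone and brings the two atoms of its carbonyl group, C1 and O6; C1 bears a methyl group and a trifluoromethyl group.

The product holds a new six-membered ring of O3, C10, C4, C7, O6 and C1. In it C1 bears two ring oxygens beside its methyl and trifluoromethyl groups and is drawn as a single configuration, and C7 is a carbonyl carbon bonded to O5 and O6.

Gas phase, electronic energies, barriers from the complex of the two partners; the geometries come from B3LYP-D3(BJ)/def2-SVP. Counted from the separated molecules this step's barrier at B3LYP/def2-SVP is 2.5 kcal/mol: the two first bind to a complex 4.2 kcal/mol below them, and it is from that complex that the climb to the saddle point starts; so the barriers here count from it. The depth of the complex is no sharp number here: in a double-zeta basis close partners borrow each other's basis functions, and that lowers both the complex and the transition state by a few kcal/mol against the separated molecules. At B3LYP/def2-SVP this step's barrier is 6.7 kcal/mol, at B3LYP-D3(BJ)/def2-SVP 5.1 kcal/mol: a move by -1.6 kcal/mol. In its class, 248 steps computed alike, the same change comes to -0.7 kcal/mol in the median and to between -1.7 kcal/mol and +1.4 kcal/mol in eight of ten: this step lies inside that span. For a next step of this class computed alike: add the class's median to the barrier at B3LYP/def2-SVP and allow for 2.1 kcal/mol: in eight of ten or more of these steps the sum lay that near the barrier at B3LYP-D3(BJ)/def2-SVP. On this step itself 6.7 kcal/mol with the median added gives 6.0 kcal/mol, 0.9 kcal/mol from the 5.1 kcal/mol at B3LYP-D3(BJ)/def2-SVP: within that allowance; with nothing added the two barriers lie 1.6 kcal/mol apart; this step is itself among the 248 steps counted.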